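`FC(F)(F)C=[C:3]=[O:9].C[C:8](F)=[C:2]=O`

Next to the ketene carbon C3 of `[O:9]=[C:3]=CC(F)(F)F` sits a carbon with the trifluoromethyl group, and O9 is the oxygen double-bonded to C3. In `C[C:8](F)=[C:2]=O` the terminal carbon C8 bears a methyl group and a fluorine atom, and C2 is the central ketene carbon. The drawn product holds a four-membered lactone ring. C8-C3 forms and C2-O9 closes the ring, while C8-C2 and C3-O9 each drop to a single bond. As drawn, from left to right, this step is a [2+2] cycloaddition of two ketenes to a 4-alkylidene beta-lactone (the diketene type).

From the structures the forecaster reasoned that the trifluoromethyl group would make C3 unusually electrophilic. It thought that the methyl group would make C8 a better nucleophile. The fluorine on C8 was thought to destabilize that ketene and make it eager to lose its cumulated character. Such a push-pull pairing should avoid a symmetric four-centre geometry and should keep the barrier below that of two unsubstituted ketenes. The forecaster also expected a penalty for bringing the two substituted ends together. For the reaction energy the forecaster argued that two cumulated double bonds would be traded for a lactone carbonyl, a ring ether bond, a new carbon-carbon single bond and a conjugated exocyclic alkene. The fluorinated ketene was thought to gain extra relief on becoming a saturated carbon, so the forecaster expected an exothermic step.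

Energies are given in electronic energy at ωB97M-V/def2-TZVP//B3LYP-D3(BJ)/def2-SVP in the gas phase, unless something else is named, and a barrier is counted from the separated molecules. For the saddle point the calculation finds a barrier in electronic energy above the separated molecules at ωB97M-V/def2-TZVP//B3LYP-D3(BJ)/def2-SVP in the gas phase that comes to 11.0 kcal/mol. The blind forecast of 18.0 kcal/mol for the barrier in electronic energy above the separated molecules at ωB97M-V/def2-TZVP//B3LYP-D3(BJ)/def2-SVP in the gas phase lies 7.0 kcal/mol over the calculated value. Between the two ketenes and the lactone stands a reaction energy in electronic energy between the separate, relaxed molecules of the two sides at ωB97M-V/def2-TZVP//B3LYP-D3(BJ)/def2-SVP in the gas phase that comes to -38.8 kcal/mol. The blind forecast of -25.0 kcal/mol for the reaction energy in electronic energy between the separate, relaxed molecules of the two sides at ωB97M-V/def2-TZVP//B3LYP-D3(BJ)/def2-SVP in the gas phase lies 13.8 kcal/mol over the calculated value.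

The same saddle point can be quoted in other kinds of energy. The ladder starts with a barrier in electronic energy with zero-point energy above the separated molecules at ωB97M-V/def2-TZVP//B3LYP-D3(BJ)/def2-SVP in the gas phase that comes to 12.1 kcal/mol. Next comes a barrier in enthalpy above the separated molecules at ωB97M-V/def2-TZVP//B3LYP-D3(BJ)/def2-SVP in the gas phase that comes to 11.5 kcal/mol. The harmonic treatment gives a barrier in free energy (harmonic, 1 atm) above the separated molecules at ωB97M-V/def2-TZVP//B3LYP-D3(BJ)/def2-SVP in the gas phase that comes to 24.4 kcal/mol. The free energy of activation is the gap in that quantity between the saddle point and the separated reactants, at a chosen temperature and standard state, and it is what enters a rate constant. Low modes after Grimme give a barrier in free energy (low modes after Grimme, 1 atm) above the separated molecules at ωB97M-V/def2-TZVP//B3LYP-D3(BJ)/def2-SVP in the gas phase that comes to 25.3 kcal/mol. The other standard state gives a barrier in free energy (harmonic, 1 M) above the separated molecules at ωB97M-V/def2-TZVP//B3LYP-D3(BJ)/def2-SVP in the gas phase that comes to 22.5 kcal/mol. With both changes, the calculation arrives at a barrier in free energy (low modes after Grimme, 1 M) above the separated molecules at ωB97M-V/def2-TZVP//B3LYP-D3(BJ)/def2-SVP in the gas phase that comes to 23.4 kcal/mol. On the geometry's own level, going from electronic energy to free energy (harmonic, 1 M) at B3LYP-D3(BJ)/def2-SVP in the gas phase raises the barrier, counted from the separated molecules, by 11.5 kcal/mol.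

The geometries now stay fixed and only the electronic method changes. On the geometries optimised at B3LYP-D3(BJ)/def2-SVP, the saddle point's and those of the minima on both sides, the barrier in electronic energy above the separated molecules in the gas phase comes to 8.7 kcal/mol at B3LYP-D3(BJ)/def2-SVP, 8.7 kcal/mol at M06-2X/6-31G(d), 6.3 kcal/mol at PBE0-D3(BJ)/def2-SVP, 13.0 kcal/mol at ωB97X-D/def2-TZVP and 11.0 kcal/mol at ωB97M-V/def2-TZVP. Three shifts place these methods against the geometry's own level. Set against B3LYP-D3(BJ)/def2-SVP, M06-2X/6-31G(d)//B3LYP-D3(BJ)/def2-SVP moves the barrier, counted from the separated molecules, by 0.0 kcal/mol, which counts as about the same, both in electronic energy in the gas phase. Set against B3LYP-D3(BJ)/def2-SVP, PBE0-D3(BJ)/def2-SVP//B3LYP-D3(BJ)/def2-SVP lowers the barrier, counted from the separated molecules, by 2.4 kcal/mol, both in electronic energy in the gas phase. Set against B3LYP-D3(BJ)/def2-SVP, ωB97X-D/def2-TZVP//B3LYP-D3(BJ)/def2-SVP raises the barrier, counted from the separated molecules, by 4.3 kcal/mol, both in electronic energy in the gas phase.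

The continuum media come last. Going from the gas phase to a conductor-like polarizable continuum model of toluene at B3LYP-D3(BJ)/def2-SVP, in electronic energy, lowers the barrier, counted from the separated molecules, by 2.9 kcal/mol, and going from the gas phase to the SMD (solvation model based on density) continuum model of toluene at B3LYP-D3(BJ)/def2-SVP, in electronic energy, lowers the barrier, counted from the separated molecules, by 2.4 kcal/mol. Going from the gas phase to a conductor-like polarizable continuum model of acetonitrile at B3LYP-D3(BJ)/def2-SVP, in electronic energy, lowers the barrier, counted from the separated molecules, by 5.5 kcal/mol, and going from the gas phase to the SMD (solvation model based on density) continuum model of acetonitrile at B3LYP-D3(BJ)/def2-SVP, in electronic energy, lowers the barrier, counted from the separated molecules, by 5.7 kcal/mol.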